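`N#CC[C:3]#[N+:5][S-:7].CC(=O)O[CH:6]=[C:8](C)C`

Student: How do these two molecules make the ring, and how high is the barrier?

Tutor: Start with the bonds. Two have to be made, C3-C6 and S7-C8, and the reaction as drawn is `N#CC[C:3]#[N+:5][S-:7].CC(=O)O[CH:6]=[C:8](C)C>>CC(=O)O[C@@H:6]1[C:3](CC#N)=[N:5][S:7][C:8]1(C)C`. Now read the structures slowly, atom by atom. On the left stands a chain of three atoms, C3, N5 and S7, with a formal positive charge on N5 and a formal negative charge on S7. C3 carries a methylene group, and that methylene group carries a cyano group. The second molecule holds the double bond C6-C8. C6 carries one hydrogen and the oxygen of an acetate group, and C8 carries two methyl groups. In the drawing, C6-C8 drops to a single bond. C3-N5 is drawn triple on the left and double on the right. The molecule on the right holds a five-membered ring. Its members are C3, N5, S7, C8 and C6, and the cyano group on the side chain stays outside it. C6 keeps its acetate group and C8 its two methyl groups as substituents of that ring.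

The step drawn here, read from left to right, is a 1,3-dipolar cycloaddition of a nitrile sulfide to an alkene.

Next, the terms we will use along the way. What follows is electronic energy at B3LYP-D3(BJ)/def2-SVP in the gas phase wherever nothing else is named, with each barrier counted from the complex of the two partners. By bond order is meant the Wiberg bond order in the IAO basis, by charge the IAO charge. Along the path the bonds change in one stage.

Now take the path from the reactant end. Look at the pairs C3, C6 and S7, C8, the atoms that the new bonds join. 1% into the stretch of the path in which the bonds change, the electronic energy at B3LYP-D3(BJ)/def2-SVP in the gas phase stands at 10.1 kcal/mol above the complex of the two partners; C3-C6 is 2.61 Å long (bond order 0.05), S7-C8 is 3.04 Å long (0.05). Stay with C3-C6 and S7-C8 as we move on.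

Where does the transition state lie? The transition state lies at 29% of the stretch of the path in which the bonds change. How long are C3-C6 and S7-C8 at that point? 29% into the stretch of the path in which the bonds change, the electronic energy at B3LYP-D3(BJ)/def2-SVP in the gas phase stands at 15.8 kcal/mol above the complex of the two partners; C3-C6 is 2.23 Å long (bond order 0.29), S7-C8 is 2.83 Å long (0.22). How high does that put the saddle point? Computed, the climb comes out as a barrier of 15.8 kcal/mol in electronic energy above the complex of the two partners at B3LYP-D3(BJ)/def2-SVP in the gas phase. Right beside it stands a barrier of 19.5 kcal/mol in electronic energy above the complex of the two partners at ωB97M-V/def2-TZVP//B3LYP-D3(BJ)/def2-SVP in the gas phase. Judged by how far the bond changes have come, the transition state is early.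

Now walk on along the path and look again at C3 and C6, and at S7 and C8. 73% into the stretch of the path in which the bonds change, the electronic energy at B3LYP-D3(BJ)/def2-SVP in the gas phase stands at 9.4 kcal/mol below the complex of the two partners; C3-C6 is 1.63 Å long (bond order 0.89), S7-C8 is 2.47 Å long (0.69). At 73% of that stretch the path is not yet at its end: the energy there lies 26.3 kcal/mol above the minimum at the product end of the path. The step has a reaction energy in electronic energy between the minima at the two ends of the path at B3LYP-D3(BJ)/def2-SVP in the gas phase that comes to -35.7 kcal/mol. With the geometries unchanged, a better level, ωB97M-V/def2-TZVP, gives this step a reaction energy of -45.8 kcal/mol.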